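`C[N:6](C)[C@H:3]1[C@H:4]([NH:1]c2c(Nc3cc(C(F)(F)F)cc(C(F)(F)F)c3)c(=O)c2=O)[CH2:2][CH2:7][CH2:8][CH2:5]1`

You asked what moves here: the saturated ring of six carbons, C3-C5-C8-C7-C2-C4, folds while every bond stays whole. Here is the whole molecule: `C[N:6](C)[C@H:3]1[C@H:4]([NH:1]c2c(Nc3cc(C(F)(F)F)cc(C(F)(F)F)c3)c(=O)c2=O)[CH2:2][CH2:7][CH2:8][CH2:5]1`

The motion is a cyclohexane ring leaving its chair. Two neighbouring ring carbons hold the substituents. C3 carries N6, the nitrogen of a dimethylamino group, and C4 carries N1, an amine nitrogen leading to a four-membered dione ring. A second amine nitrogen on that ring connects to a phenyl ring bearing two trifluoromethyl groups. C2, C5, C7 and C8 each carry only hydrogens. Geometries and energies come from OrbMol v2, a neural network potential. The drawing leaves three questions open. How do the two nitrogens sit on the ring at the start? Which shape does the ring reach, and how deep is its pucker along the way? What does the step cost in energy?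

N6 on C3 is equatorial and N1 on C4 is equatorial in the starting chair. The ring starts as a chair and ends as a twist-boat. At the top the ring's puckering amplitude comes to 0.62 Å; it is 0.59 Å in the chair and 0.81 Å in the twist-boat. The potential was trained to reproduce ωB97M-V/def2-TZVPD. Now take the energies along this path. Barriers are measured from the starting form and given as gas-phase electronic energy. The step from the chair to the top carries a barrier of 11.3 kcal/mol. Only one starting conformer was followed. The end lies 6.0 kcal/mol above the start. The twist-boat faces a barrier of 5.3 kcal/mol for the way back. The opposite chair lies beyond this step and was left out.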